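A: Start with the drawn structures: `[CH:3](C/N=C(/c1ccc(C(Nc2ccc3c(C[C@@H](CC(O)=O)CC3)c2)=O)cc1)N)=[CH2:4].[O-:9][N+:1]#[C:7]C1CCCCC1>>C1C([C:7]2[CH2:4][C@@H:3](C/N=C(\N)c3ccc(C(Nc4ccc5CC[C@@H](Cc5c4)CC(O)=O)=O)cc3)[O:9][N:1]=2)CCCC1`.

A: On the left, the substrate carries a terminal alkene, C3 and C4, at the end of a side chain. In the cyclohexyl nitrile oxide, C7 is joined to N1 and N1 is joined to O9. On the right, C4-C7 and C3-O9 are new bonds, C4-C3 falls to a single bond, and C7-N1 falls from a triple to a double bond. The product holds a new five-membered ring.

A: This is a cycloaddition of a nitrile oxide to a terminal alkene.

B: What would someone holding only these structures say about the barrier?

A: The forecaster saw the drawings, the bonds that change, the method and the questions, and no number. The forecaster reasoned that bending the dipole at C7 and N1 would be the main cost. It thought the exothermic character of the step would offset part of that cost.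

B: And the two partners bound to each other?

A: The forecaster pictured the large framework of the substrate holding the polar dipole, and it expected some of that hold to be lost at the saddle point. It concluded that this loss would add to the barrier.

B: What about the two new bonds?

A: The forecaster expected C4-C7 to be the shorter of the two at the saddle point. It reasoned that the terminal C4 would be accessible and that C7 would carry the largest orbital coefficient. It assumed the substituent on C3 would lengthen C3-O9 further.

B: Now the calculation.

A: The scale is gas-phase electronic energy, from the two partners' complex. Both geometries and energies were computed with a neural network potential, OrbMol v2. The potential approximates ωB97M-V with def2-TZVPD. Geometries and energies both include a correction from a small network taught on related steps at the potential's target DFT level.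

B: How high is the climb?

A: The calculation yields a barrier that comes to 17.1 kcal/mol; the blind guess of 14.0 kcal/mol for the barrier lies 3.1 kcal/mol under the calculated value. Only one starting conformer and arrangement of the partners was followed.

B: And the step as a whole?

A: It comes out with a -44.9 kcal/mol reaction energy, from the first minimum to the last.

B: How far have the bonds changed at the saddle point?

A: GFN2-xTB provided charges and Wiberg bond orders. The two new bonds stand at a bond order of 0.27 for C4-C7 in the transition state and a bond order of 0.17 for C3-O9.

B: Inside the partners?

A: There one finds a bond order of 1.68 for C4-C3, a bond order of 2.12 for C7-N1 and a bond order of 1.32 for N1-O9.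

B: Has charge moved between them?

A: The substrate has given up electron density at the transition state, and the cyclohexyl nitrile oxide has taken up electron density at the transition state.

B: What are the lengths in the product?

A: The product shows C4-C7 at 1.51 Å at the path's end and C3-O9 at 1.45 Å at the product end of the path.

B: And C4-C7 at the saddle?

A: The computed structure shows C4-C7 measuring 2.16 Å at the saddle; the forecast of 2.20 Å for C4-C7 is 0.04 Å longer than the calculated value.

B: The carbon-oxygen bond?

A: That one comes with C3-O9 at 2.34 Å at the transition state; the guess of 2.45 Å for C3-O9 is 0.11 Å longer than the calculated value. Not drawn is a hydrogen bond at all three points, from a hydrogen on nitrogen to O9.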